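Take a look at this reaction with me: `COC[CH2:3][OH:7].CC(C)[CH:5]=[O:9]>>COC[CH:3]=[O:7].CC(C)[CH2:5][OH:9]`. As drawn, from left to right, this step is an uncatalysed transfer of two hydrogens from an alcohol to a carbonyl group. Which bonds have to be made and broken? H3-C5 and H7-O9 form, while H3-C3 and O7-H7 break. What are you looking at on the left? The alcohol is methoxyethanol, a two-carbon chain with a hydroxyl group at one end and a methoxy group at the other, and its partner is isobutyraldehyde, whose carbonyl carbon is C5. What sits at the reacting atoms? C3 carries O7, H3, one further hydrogen and the methylene group bonded to the methoxy oxygen, and O7 carries H7. C5 carries O9, one hydrogen of its own and the isopropyl group. And on the right? C3-O7 rises to a double bond. C5-O9 drops to a single bond. One product is methoxyacetaldehyde, with C3 as its carbonyl carbon. The other is isobutanol, with C5 as a methylene carbon bearing the hydroxyl group of O9. Barriers are heights above the separated molecules; no structure was relaxed in a solvent model: each such model acts on the gas-phase geometries as they are; one level serves throughout, B3LYP-D3(BJ)/def2-SVP, and the energies are electronic. From the gas phase to a conductor-like polarizable continuum model of toluene this step's barrier goes from 20.5 kcal/mol to 21.4 kcal/mol, and the shift is +0.9 kcal/mol. Looking at all 249 counted steps of this class, this change of medium moves the barrier by +1.4 kcal/mol in the median; +1.0 kcal/mol to +1.7 kcal/mol covers eight of ten steps; this step is one of the counted; it lies below that span. For a further step that belongs to this class, its barrier in the gas phase plus 1.4 kcal/mol stands for the one in the conductor-like model of toluene, in most cases within 0.4 kcal/mol (so far does the span reach from its median); such a margin leaves the continuum model's own error aside. With this step's own numbers the rule reads 20.5 kcal/mol plus 1.4 kcal/mol, or 21.9 kcal/mol, while the conductor-like model of toluene gives 21.4 kcal/mol, a distance of 0.5 kcal/mol, outside the margin; had nothing been added, 0.9 kcal/mol would lie between the two.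

How often such an estimate holds was counted on some computed cases of the class; for further cases it may hold less often.

On the same geometries the more reliable ωB97M-V/def2-TZVP gives this step a gas-phase barrier of 29.1 kcal/mol.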